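Where between its two ends does the saddle point of this step lie? I start from the drawing: `CO/[C:3](=[C:4](\C)[CH-:8][N+:10](C)=[CH2:9])[CH3:1]>>CO[C:3](/[C:4](C)=[CH:8]\[N:10](C)[CH3:9])=[CH2:1]`. As drawn, from left to right, this step is a [1,6] shift of hydrogen from a methyl group, cis to the dipole on the far carbon of the vinyl group, to the methylene end of a vinyl azomethine ylide, giving an N-methyl-1-aminodiene.

I read off the atoms. H1 sits on C1, the carbon of a methyl group on C3. C3 also carries a methoxy group and is double-bonded to C4. C4 carries another methyl group and is joined to C8. C8 bears the formal negative charge. N10 bears the formal positive charge, carries a methyl group of its own and is double-bonded to C9.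

Now the bonds. H1-C9 forms. H1-C1 breaks. C1-C3 rises to a double bond. C4-C8 rises to a double bond. C3-C4 drops to a single bond. N10-C9 drops to a single bond. Both formal charges are gone in the product.

That leaves my questions. How long are H1-C1 and H1-C9 at the transition state? Which has come further? What charge does H1 carry? How high is the climb, and where does it end?

I begin with the two ends of the path. The optimised structures have H1-C1 at 1.12 Å at the reactant end of the path and H1-C9 at 1.11 Å at the product end of the path. Then the transition state, with a single imaginary frequency of 734i cm-1: the calculation has lengths of 1.57 Å for H1-C9 and 1.26 Å for H1-C1 at the transition state.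

Lengths alone leave the progress open, so I turn to bond orders. Here the bond orders are of Wiberg's kind, in the IAO basis and the charges are IAO charges, at B3LYP-D3(BJ)/def2-SVP. At the transition state, H1-C1 and H1-C9 are about equally far along. In numbers, H1-C9 has made 28% of its change in bond order at the transition state, and H1-C1 has made 30% of its change in bond order. That places the saddle point. This is an early transition state, and the path has a single stage.

Next, H1 itself. I find 0.14 e on H1 at the reactant end of the path and 0.14 e on H1 at the transition state.

Now the height of the climb. Unless something else is named, an energy here is a free energy (low modes after Grimme, 1 atm) at ωB97M-V/def2-TZVP on geometries from B3LYP-D3(BJ)/def2-SVP in the gas phase and a barrier is counted from the minimum at the reactant end of the path. The step costs a barrier of 4.0 kcal/mol in free energy (low modes after Grimme, 1 atm) above the minimum at the reactant end of the path at ωB97M-V/def2-TZVP//B3LYP-D3(BJ)/def2-SVP in the gas phase.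

And the end of the path? The step closes with a -29.1 kcal/mol reaction energy in free energy (low modes after Grimme, 1 atm) between the minima at the two ends of the path at ωB97M-V/def2-TZVP//B3LYP-D3(BJ)/def2-SVP in the gas phase.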